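`Clc1co[c:1]([N:2]=[N+:5]=[N-:8])[n:3]1`

Both reactions start from an azide group on a five-membered ring that holds one oxygen and one nitrogen, and both end with a second five-membered ring fused to the first. The reacting atoms are the same as well. C1 carries the chain of three nitrogens, N2, then N5, then N8, and C1 is also bonded to the ring nitrogen N3, so N8 bonding to N3 closes a ring. One molecule goes in, one comes out, and no partner takes part. Only one bond forms, N3-N8, and none breaks. For the chloro member the step reads `Clc1co[c:1]([N:2]=[N+:5]=[N-:8])[n:3]1>>Clc1co[c:1]2[n:2][n:5][n:8][n:3]12`, and for the hydrogen member `c1c[n:3][c:1]([N:2]=[N+:5]=[N-:8])o1>>c1c[n:3]2[n:8][n:5][n:2][c:1]2o1`.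

One thing is changed. The ring carbon bonded to N3 carries chlorine in the chloro member and hydrogen in the hydrogen member. That group stands on an atom that neither gains nor loses a bond, right next to N3, the atom that gains the new one. A chemist planning this closure has three questions. Does a chlorine in that spot move the barrier? How far has the new bond come at the transition state in each case? Where does each step end?

Energies are given in electronic energy at ωB97M-V/def2-TZVP//B3LYP-D3(BJ)/def2-SVP in the gas phase, unless something else is named, and a barrier is counted from the reactant at its lowest located minimum. In the calculation, from the hydrogen member to the chloro member the barrier in electronic energy above the reactant at its lowest located minimum at ωB97M-V/def2-TZVP//B3LYP-D3(BJ)/def2-SVP in the gas phase goes up by 1.8 kcal/mol, from 27.3 kcal/mol to 29.1 kcal/mol.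

Now the two transition states. Bond orders are Wiberg bond orders in the IAO basis, at B3LYP-D3(BJ)/def2-SVP. The bond to look at is the one that forms on the nitrogen beside the chlorine's carbon, N3-N8. How far along is it? In the optimised structures, the share of its change in bond order that N3-N8 has made at the transition state of the hydrogen member, 45%, and that at the transition state of the chloro member, 48%, are about the same. And where does each transition state stand on the way from reactant to product? The transition state is central in both members.

Then the end of the step, the fused products `Clc1coc2nnnn12` and `c1cn2nnnc2o1`. As computed, the reaction energy in electronic energy between the separate, relaxed molecules of the two sides at ωB97M-V/def2-TZVP//B3LYP-D3(BJ)/def2-SVP in the gas phase for the hydrogen member, 9.0 kcal/mol, is lower than that for the chloro member, 13.3 kcal/mol.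

A second computed pair of barriers closes the comparison: the barrier in electronic energy above the reactant at its lowest located minimum at B3LYP-D3(BJ)/def2-SVP in the gas phase for the hydrogen member, 29.5 kcal/mol, is lower than that for the chloro member, 31.7 kcal/mol.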